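`O=[C:7]1[N:5](CBr)[C:8](=O)[N:6]1CBr`

Two bonds have to break in this step, N5-C8 and C7-N6, and no bond between new partners has to form. The reaction as drawn is `O=[C:7]1[N:5](CBr)[C:8](=O)[N:6]1CBr>>O=[C:7]=[N:5]CBr.O=[C:8]=[N:6]CBr`. As drawn, from left to right, this step is an uncatalysed gas-phase cycloreversion of an isocyanate dimer (a 1,3-diazetidine-2,4-dione). The reactant `O=[C:7]1[N:5](CBr)[C:8](=O)[N:6]1CBr` is a four-membered ring in which carbon and nitrogen alternate, running C7, N5, C8, N6 and back to C7. Each ring carbon carries a carbonyl oxygen, and each ring nitrogen carries a bromomethyl group. N5-C8 and C7-N6 are opposite sides of this ring. The other two sides, N5-C7 and N6-C8, stay in place, and each rises to a double bond. Cutting the ring along the two opposite sides leaves two open-chain fragments, `O=[C:7]=[N:5]CBr` and `O=[C:8]=[N:6]CBr`, each with one carbon doubly bonded to both its oxygen and its nitrogen. The two products are one and the same compound, and the bromomethyl groups stay on N5 and N6. Three matters remain open: the sequence in which the two ring bonds give way, the position of the transition state among these changes, and its height.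

The level is B3LYP-D3(BJ)/def2-SVP in the gas phase and the energies are given in electronic energy, unless something else is named; a barrier is counted from the minimum at the reactant end of the path. Charges are IAO charges and bond orders are Wiberg bond orders in the IAO basis. On the path itself, the atoms to watch are the ring partners N5 and C8 and the ring partners C7 and N6. 24% into the stretch of the path in which the bonds change, the electronic energy at B3LYP-D3(BJ)/def2-SVP in the gas phase stands at 21.5 kcal/mol above the minimum at the reactant end of the path; N5-C8 is 1.44 Å long (bond order 0.90), C7-N6 is 1.76 Å long (0.67). The path has a single stage. Do N5-C8 and C7-N6 break in step, or one after the other? Along the path N5-C8 lags behind C7-N6. In numbers, C7-N6 is half changed at 38% of the stretch of the path in which the bonds change, and N5-C8 is half changed at 64% of that stretch. Where does the transition state lie among these changes? The transition state lies at 65% of that stretch, and judged by how far the bond changes have come, the transition state is late. Which of the two bonds has come further at that saddle point? At the transition state, C7-N6 is further along than N5-C8. How high does it stand? The calculation gives a 39.0 kcal/mol barrier in electronic energy above the minimum at the reactant end of the path at B3LYP-D3(BJ)/def2-SVP in the gas phase and, beside it, a 38.7 kcal/mol barrier in electronic energy above the minimum at the reactant end of the path at ωB97M-V/def2-TZVP//B3LYP-D3(BJ)/def2-SVP in the gas phase.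

The atoms to look at next are again N5, C8, C7 and N6. 76% into the stretch of the path in which the bonds change, the electronic energy at B3LYP-D3(BJ)/def2-SVP in the gas phase stands at 37.1 kcal/mol above the minimum at the reactant end of the path; N5-C8 is 1.90 Å long (bond order 0.31), C7-N6 is 2.43 Å long (0.05). At 76% of that stretch the path is not yet at its end: the energy there lies 25.1 kcal/mol above the minimum at the product end of the path. The step as a whole carries a reaction energy of 12.0 kcal/mol in electronic energy between the minima at the two ends of the path at B3LYP-D3(BJ)/def2-SVP in the gas phase.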